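Student: How high is the barrier of this cycloaddition, and what does the number depend on?

Tutor: Start with the structures. In `C[C:9]#[N+:1][O-:8]` the carbon C9 bears a methyl group and is triply bonded to N1, which carries a formal positive charge; O8, at the other end, carries the formal negative charge. In `O=[N+]([O-])/[CH:6]=[CH:5]/C1CC1` the double bond C6-C5 has a nitro group on C6 and a cyclopropyl ring on C5, on opposite sides of the double bond as drawn. The product is `C[C:9]1=[N:1][O:8][C@@H:5](C2CC2)[C@@H:6]1[N+](=O)[O-]`. To get there, C9-C6 forms and O8-C5 forms. C9-N1 drops to a double bond, and C6-C5 drops to a single bond. In the product the methyl-bearing carbon is therefore joined to the nitro-bearing carbon, and the oxygen to the carbon with the cyclopropyl group. At the saddle point the reacting atoms form a ring of five atoms.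

The saddle point and the minima on both sides were optimised at B3LYP-D3(BJ)/def2-SVP; each further level is a single point on those geometries. Two questions are open. What does going to each of the other levels do to the barrier? And how high is the barrier at each of them?

A convention comes before any energy: energies are given in electronic energy at B3LYP-D3(BJ)/def2-SVP in the gas phase, unless something else is named, and a barrier is counted from the separated molecules.

Now the shifts, beginning with the level that keeps the name of the method and takes another basis set. For this saddle point, going from B3LYP-D3(BJ)/def2-SVP to B3LYP-D3(BJ)/def2-TZVP//B3LYP-D3(BJ)/def2-SVP, in electronic energy in the gas phase, raises the barrier, counted from the separated molecules, by 3.7 kcal/mol. Next comes the level whose whole name differs: going from B3LYP-D3(BJ)/def2-SVP to ωB97X-D/6-311+G(d,p)//B3LYP-D3(BJ)/def2-SVP, in electronic energy in the gas phase, raises the barrier, counted from the separated molecules, by 5.5 kcal/mol.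

Then the barriers themselves, in the same order of levels: on the geometries optimised at B3LYP-D3(BJ)/def2-SVP, the saddle point's and those of the minima on both sides, the barrier in electronic energy above the separated molecules in the gas phase comes to 6.5 kcal/mol at B3LYP-D3(BJ)/def2-SVP, 10.2 kcal/mol at B3LYP-D3(BJ)/def2-TZVP and 12.0 kcal/mol at ωB97X-D/6-311+G(d,p).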